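We begin with the groups on the reacting atoms in `CO[c:3]1c(=O)o[cH:7][cH:9][cH:8]1.c1csc([C:1]#[CH:2])c1>>CO[C@@:3]12C(=O)O[C@@H:7]([CH:9]=[CH:8]1)[CH:2]=[C:1]2c1cccs1`. In the pyrone, C3 carries the methoxy group and is bonded to the lactone carbonyl carbon. C7 carries a hydrogen and is bonded to the ring oxygen. Between them run C8 and C9, each with its own hydrogen. In the alkyne, C1 carries the thiophene ring and C2 carries a hydrogen.

As drawn, from left to right, this step is a Diels-Alder reaction of a 2-pyrone with an alkyne. Two bonds form, C3-C1 and C7-C2, and nothing breaks in the drawing. C3-C8 drops to a single bond, and so does C9-C7. C8-C9 rises to a double bond. C1-C2 is drawn triple on the left and double on the right.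

What should all this cost? The forecaster reasoned that disrupting the pyrone ring would be cheap. The forecaster argued that the lactone carbonyl and the ring oxygen would make the diene electron-poor. The methoxy group was expected to push electron density toward C3. The thiophene ring should donate only mildly. An alkyne should also be a poorer partner than an activated alkene. The triple bond would have to bend considerably. The forecaster judged that the partners would be weakly polarised toward each other. The forecaster concluded that these costs would shape the barrier.

On the overall energy, turning two pi bonds into two sigma bonds should be strongly favourable. The forecaster expected the lost delocalisation of the pyrone to take some of that back. The bicyclic bridge and the lost conjugation of the alkyne with the thiophene ring should take back more. The new conjugation of the thiophene ring with C1-C2 might recover part of it. The forecaster concluded that the step would be clearly exothermic.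

Before we write any energy on the board, we fix a convention: energies are given in electronic energy at ωB97M-V/def2-TZVP//B3LYP-D3(BJ)/def2-SVP in the gas phase, unless something else is named, and a barrier is counted from the separated molecules. The calculation gives a barrier in electronic energy above the separated molecules at ωB97M-V/def2-TZVP//B3LYP-D3(BJ)/def2-SVP in the gas phase that comes to 20.3 kcal/mol. The blind forecast of 27.0 kcal/mol for the barrier in electronic energy above the separated molecules at ωB97M-V/def2-TZVP//B3LYP-D3(BJ)/def2-SVP in the gas phase was 6.7 kcal/mol too high.

Now the starting point of the count. The two partners form a complex at the reactant end of the path, and over that complex we write a barrier in electronic energy above the complex of the two partners at ωB97M-V/def2-TZVP//B3LYP-D3(BJ)/def2-SVP in the gas phase that comes to 27.6 kcal/mol. How far apart do the two zeros lie? Counted from the complex of the two partners the barrier in electronic energy at B3LYP-D3(BJ)/def2-SVP in the gas phase is 10.2 kcal/mol higher than counted from the separated molecules. The depth of the complex is no sharp number here: in a double-zeta basis close partners borrow each other's basis functions, and that lowers both the complex and the transition state by a few kcal/mol against the separated molecules.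

Next we keep the geometries and change the method. The barrier in electronic energy above the separated molecules in the gas phase, always with the saddle point and the minima on both sides as optimised at B3LYP-D3(BJ)/def2-SVP, comes to 11.7 kcal/mol at B3LYP-D3(BJ)/def2-SVP, 17.7 kcal/mol at M06-2X/6-311+G(d,p), 14.0 kcal/mol at PBE0-D3(BJ)/def2-TZVP, 21.7 kcal/mol at ωB97X-D/def2-TZVP and 20.3 kcal/mol at ωB97M-V/def2-TZVP. We mark the shifts one by one, beginning with this one: set against B3LYP-D3(BJ)/def2-SVP, M06-2X/6-311+G(d,p)//B3LYP-D3(BJ)/def2-SVP raises the barrier, counted from the separated molecules, by 6.0 kcal/mol, both in electronic energy in the gas phase. Then set against B3LYP-D3(BJ)/def2-SVP, PBE0-D3(BJ)/def2-TZVP//B3LYP-D3(BJ)/def2-SVP raises the barrier, counted from the separated molecules, by 2.3 kcal/mol, both in electronic energy in the gas phase. Then set against B3LYP-D3(BJ)/def2-SVP, ωB97X-D/def2-TZVP//B3LYP-D3(BJ)/def2-SVP raises the barrier, counted from the separated molecules, by 10.0 kcal/mol, both in electronic energy in the gas phase.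

The continuum media come last. We take acetonitrile with its two models: going from the gas phase to a conductor-like polarizable continuum model of acetonitrile at B3LYP-D3(BJ)/def2-SVP, in electronic energy, raises the barrier, counted from the separated molecules, by 1.6 kcal/mol. Beside it we note that going from the gas phase to the SMD (solvation model based on density) continuum model of acetonitrile at B3LYP-D3(BJ)/def2-SVP, in electronic energy, moves the barrier, counted from the separated molecules, by 0.9 kcal/mol, which counts as about the same. Toluene gets the same treatment: going from the gas phase to a conductor-like polarizable continuum model of toluene at B3LYP-D3(BJ)/def2-SVP, in electronic energy, moves the barrier, counted from the separated molecules, by 0.9 kcal/mol, which counts as about the same. We also note that going from the gas phase to the SMD (solvation model based on density) continuum model of toluene at B3LYP-D3(BJ)/def2-SVP, in electronic energy, moves the barrier, counted from the separated molecules, by 0.7 kcal/mol, which counts as about the same.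

Where does the step lead? We write a reaction energy of -22.1 kcal/mol in electronic energy between the minima at the two ends of the path at B3LYP-D3(BJ)/def2-SVP in the gas phase. We add a reaction energy of -27.7 kcal/mol in electronic energy between the minima at the two ends of the path at ωB97M-V/def2-TZVP//B3LYP-D3(BJ)/def2-SVP in the gas phase. We finish on a reaction energy of -36.8 kcal/mol in electronic energy between the separate, relaxed molecules of the two sides at ωB97M-V/def2-TZVP//B3LYP-D3(BJ)/def2-SVP in the gas phase. The blind forecast of -31.0 kcal/mol for the reaction energy in electronic energy between the separate, relaxed molecules of the two sides at ωB97M-V/def2-TZVP//B3LYP-D3(BJ)/def2-SVP in the gas phase was 5.8 kcal/mol too high.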